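How does the step `COC(=O)CC[C:3][F:2].C1CC1[SiH3:1]>>COC(=O)CC[C@@H:3]([F:2])[SiH2:1]C1CC1` run, and what does it cost?

Let us begin with the frontier orbitals, and give the two molecules their names as we do: partner A is `COC(=O)CC[C:3][F:2]`, which bears F2 and C3, and partner B is `[SiH3:1]C1CC1`, which bears Si1 and H1. Partner A has the HOMO of partner A at -6.0 eV at B3LYP-D3(BJ)/def2-SVP and the LUMO of partner A at -1.6 eV at B3LYP-D3(BJ)/def2-SVP. Partner B has the HOMO of partner B at -8.0 eV at B3LYP-D3(BJ)/def2-SVP and the LUMO of partner B at 1.1 eV at B3LYP-D3(BJ)/def2-SVP. Two pairings of a filled orbital with an empty one are open here. Which of the two gaps is the narrower? The gap from the HOMO of partner A to the LUMO of partner B at B3LYP-D3(BJ)/def2-SVP, 7.1 eV, is larger than the gap from the HOMO of partner B to the LUMO of partner A at B3LYP-D3(BJ)/def2-SVP, 6.4 eV.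

Now look at the drawn structures. C3 bears F2 and a chain that ends in the ester group. Si1 bears H1 and the ring. Partner B carries a three-membered carbon ring. Going from left to right, C3-Si1 forms, C3-H1 forms and Si1-H1 breaks.

As drawn, from left to right, this step is an insertion of a singlet carbene into the Si-H bond of a hydrosilane.

That leaves several open questions. How long are these three bonds at the saddle point, how far has each one come, and which partner gives electrons?

The bond orders are of Wiberg's kind, in the IAO basis and the charges are IAO charges, at B3LYP-D3(BJ)/def2-SVP. The saddle point shows 2.99 Å for C3-Si1 and 1.63 Å for C3-H1 and 1.55 Å for Si1-H1 at the transition state. Now take each bond in turn. C3-Si1 has made 19% of its change in bond order, C3-H1 has made 28% of its change in bond order, and Si1-H1 has made 27% of its change in bond order. Where does this place the saddle point between the two ends of the path? On average the three forming and breaking bonds stand at 25% of their change in bond order, and the transition state is early. As for the electrons, partner B has given up 0.14 e of charge at the transition state, and partner A has taken up 0.14 e of charge at the transition state.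

Next come the energies, and first the convention for them: unless something else is named, barriers are counted from the complex of the two partners and given in electronic energy, in the gas phase, at ωB97M-V/def2-TZVP//B3LYP-D3(BJ)/def2-SVP. What does it cost to bend each partner into shape? The electronic distortion energy of partner B at B3LYP-D3(BJ)/def2-SVP in the gas phase, 1.2 kcal/mol, is smaller than that of partner A, 2.5 kcal/mol. Once bent, the two partners attract each other, with an electronic interaction energy of -6.9 kcal/mol between the two distorted partners at the transition state at B3LYP-D3(BJ)/def2-SVP in the gas phase.

How high is the climb to the saddle point? The calculation finds a barrier that comes to 7.1 kcal/mol above the complex of the two partners, in electronic energy at ωB97M-V/def2-TZVP//B3LYP-D3(BJ)/def2-SVP in the gas phase. And where does the step end? It ends with a reaction energy that comes to -73.9 kcal/mol between the minima at the two ends of the path, in electronic energy at ωB97M-V/def2-TZVP//B3LYP-D3(BJ)/def2-SVP in the gas phase.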